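`C1CC1[C:7]([CH:6]=[CH2:2])=[CH2:3].O=C[C:4](Br)=[CH2:1]`

Six carbon atoms, C1, C2, C6, C7, C3 and C4, make up the ring in which every bond of this step changes. Four of them come from the diene `[CH2:2]=[CH:6][C:7](=[CH2:3])C1CC1`, whose C7 bears a cyclopropyl group. The other two, C1 and C4, are the alkene carbons of `[CH2:1]=[C:4](Br)C=O`, where C4 holds both the bromine atom and the aldehyde group.

Which bonds have to change? C2-C1 forms and C3-C4 forms, and these two new bonds join the methylene ends of the diene to the alkene. C2-C6, C7-C3 and C1-C4 each drop to a single bond, while C6-C7 rises to a double bond. The product is `O=C[C@@:4]1(Br)[CH2:1][CH2:2][CH:6]=[C:7](C2CC2)[CH2:3]1`, a cyclohexene in which C4 has become a stereocentre.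

What shape does the saddle point take? In the optimised structure the diene is s-cis, the approach is exo, and the reacting atoms form a ring of six atoms. This saddle point and the minima on both sides of it were optimised at B3LYP-D3(BJ)/def2-SVP; each further level is a single point on those structures.

How high is the barrier at the level of the geometries? A word on conventions comes in here: what follows is electronic energy at B3LYP-D3(BJ)/def2-SVP in the gas phase wherever nothing else is named, with each barrier counted from the separated molecules. The climb to the saddle point is then a barrier in electronic energy above the separated molecules at B3LYP-D3(BJ)/def2-SVP in the gas phase that comes to 8.0 kcal/mol. For the whole step the calculation finds a reaction energy in electronic energy between the separate, relaxed molecules of the two sides at B3LYP-D3(BJ)/def2-SVP in the gas phase that comes to -50.1 kcal/mol.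

What does the dispersion term contribute to this number? Taking the term away leaves a barrier in electronic energy above the separated molecules at B3LYP/def2-SVP//B3LYP-D3(BJ)/def2-SVP in the gas phase that comes to 18.6 kcal/mol. Stated from the other side, at B3LYP-D3(BJ)/def2-SVP, in electronic energy, the D3(BJ) dispersion term lowers the barrier, counted from the separated molecules, by 10.5 kcal/mol. The same level yields a reaction energy in electronic energy between the separate, relaxed molecules of the two sides at B3LYP/def2-SVP//B3LYP-D3(BJ)/def2-SVP in the gas phase that comes to -41.4 kcal/mol.

What comes out with another functional and another basis set? One such single point has a barrier in electronic energy above the separated molecules at M06-2X/6-31G(d)//B3LYP-D3(BJ)/def2-SVP in the gas phase that comes to 12.0 kcal/mol. As for the shift, going from B3LYP-D3(BJ)/def2-SVP to M06-2X/6-31G(d)//B3LYP-D3(BJ)/def2-SVP, in electronic energy in the gas phase, raises the barrier, counted from the separated molecules, by 3.9 kcal/mol. Beside it stands a reaction energy in electronic energy between the separate, relaxed molecules of the two sides at M06-2X/6-31G(d)//B3LYP-D3(BJ)/def2-SVP in the gas phase that comes to -54.8 kcal/mol.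

And what of the remaining level? Here the computed result is a barrier in electronic energy above the separated molecules at PBE0-D3(BJ)/def2-TZVP//B3LYP-D3(BJ)/def2-SVP in the gas phase that comes to 9.2 kcal/mol, with a reaction energy in electronic energy between the separate, relaxed molecules of the two sides at PBE0-D3(BJ)/def2-TZVP//B3LYP-D3(BJ)/def2-SVP in the gas phase that comes to -53.3 kcal/mol. Against the level of the geometries, going from B3LYP-D3(BJ)/def2-SVP to PBE0-D3(BJ)/def2-TZVP//B3LYP-D3(BJ)/def2-SVP, in electronic energy in the gas phase, raises the barrier, counted from the separated molecules, by 1.1 kcal/mol.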